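`CC(C)/[CH:4]=[S+:8]/[O-:1].C1CC1[CH:9]=[CH2:5]>>CC(C)[C@H:4]1[S:8][O:1][C@H:9](C2CC2)[CH2:5]1`

`CC(C)/[CH:4]=[S+:8]/[O-:1].c1cc([CH:9]=[CH2:5])cs1>>CC(C)[C@@H:4]1[S:8][O:1][C@@H:9](c2ccsc2)[CH2:5]1`

Read from left to right, both reactions drawn here are of one class: each is a 1,3-dipolar cycloaddition of a sulfine (a thiocarbonyl oxide) to an alkene.

One swap separates the two drawings: the group on C9 is a cyclopropyl ring in the cyclopropyl member and a 3-thienyl ring in the 3-thienyl member. Cyclopropyl is a saturated three-carbon ring, joined to C9 through one of its carbons. 3-Thienyl is a thiophene ring, five atoms with one sulfur, joined to C9 through a ring carbon that has no bond to the ring sulfur.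

The sulfine is the same in both members. C4 carries an isopropyl group and one hydrogen and is double-bonded to S8, which has the formal plus charge; S8 is bonded to O1, which has the formal minus charge. In the alkene, C9 holds the varied group and one hydrogen, and C5 is the methylene end.

Two bonds form in both members: C4-C5 and O1-C9. C4-S8 drops to a single bond, and so does C5-C9. Nothing comes apart. Note for later: the varied group sits directly on C9, an atom that gains a bond.

Each product is a neutral saturated five-membered ring, running C4, S8, O1, C9, C5, with sulfur and oxygen adjacent. Isopropyl stays on C4, the varied group stays on C9, and C4 and C9 are drawn as stereocentres.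

The kind of energy and the level stay the same throughout: electronic energy, at B3LYP-D3(BJ)/def2-SVP; which barrier is the lower is said only for gaps over 1.0 kcal/mol; a barrier means, for both members, the height above the separated molecules; the geometries come from the gas phase for both media.

In the gas phase the calculation gives 7.7 kcal/mol for the cyclopropyl member and 6.8 kcal/mol for the 3-thienyl member: 0.9 kcal/mol apart, and so too close to call.

In a conductor-like polarizable continuum model of toluene, the cyclopropyl member has a barrier of 8.7 kcal/mol and the 3-thienyl member one of 7.5 kcal/mol, a gap of 1.2 kcal/mol with the 3-thienyl member as the lower.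

Set against the gas phase, the conductor-like model of toluene moves the cyclopropyl member's barrier by +1.0 kcal/mol and the 3-thienyl member's by +0.7 kcal/mol; the gap, the 3-thienyl member's barrier less the cyclopropyl member's, goes from -0.9 kcal/mol to -1.2 kcal/mol: a move of 0.3 kcal/mol.

Taking the counted pairs of the class together, 436 pairs of 356 reactions, the median size of a barrier's move is 1.2 kcal/mol, that of a gap's move 0.3 kcal/mol; 0.6 kcal/mol or less is the move of eight gaps in ten; the order that is called in the gas phase, in 297 pairs, stands in the conductor-like model of toluene in 272, is turned round in none and is too close to call in 25; this pair is among those counted.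

For a further pair of this class, the gap in the gas phase stands for the gap in the conductor-like model of toluene, give or take 0.6 kcal/mol in eight cases of ten; a single barrier is another matter: its median move, 1.2 kcal/mol, is at least twice the gap's, 0.3 kcal/mol; the 0.6 kcal/mol comes from the spread of the gaps' moves and says nothing of the error of the continuum model.

This pair's gap moves by 0.3 kcal/mol, within the allowance of 0.6 kcal/mol; too close to call in the gas phase, the pair's order is called in the conductor-like model of toluene: the 3-thienyl member has the lower barrier.

How often such an estimate holds was counted on some computed cases of the class; for further cases it may hold less often.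

Oxidised sulfur needs a larger basis than def2-SVP. Outside that comparison, on the same geometries, the more reliable ωB97M-V/def2-TZVP gives gas-phase barriers of 18.8 kcal/mol for the cyclopropyl member and 18.2 kcal/mol for the 3-thienyl member.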